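Notes for later, on one dipole and one alkyne. Start with the drawing. In `COC(=O)[N-:7][N+:4](C)=[CH2:9]` the central atom is N4, which carries a methyl group and the formal plus charge. To one side N4 has a double bond to C9, a bare methylene end with nothing on it but two hydrogens. To the other side N4 is joined to N7, which carries the formal minus charge and the methoxycarbonyl group. So one end of the dipole has only hydrogens on it, and the other has a carbonyl group right next to it.

The partner is `FC(F)C[C:5]#[CH:6]`. Its terminal carbon C6 carries one hydrogen, and its inner carbon C5 carries the difluoroethyl chain. Both fluorines sit on the outer carbon of that chain.

Each end of the dipole has to bond to one alkyne carbon, and that can happen in two ways. The substituted carbon at carbon path is `COC(=O)[N-:7][N+:4](C)=[CH2:9].FC(F)C[C:5]#[CH:6]>>COC(=O)[N:7]1[N:4](C)[CH2:9][C:5](CC(F)F)=[CH:6]1`: C9-C5 forms and N7-C6 forms, and the product is `COC(=O)N1C=C(CC(F)F)CN1C`. The substituted carbon at nitrogen path is `COC(=O)[N-:7][N+:4](C)=[CH2:9].FC(F)C[C:5]#[CH:6]>>COC(=O)[N:7]1[N:4](C)[CH2:9][CH:6]=[C:5]1CC(F)F`: C9-C6 forms and N7-C5 forms, and the product is `COC(=O)[N:7]1[C:5](CC(F)F)=[CH:6][CH2:9][N:4]1C`. Both products are five-membered rings with two neighbouring nitrogens. On either path C9-N4 drops to a single bond. The triple bond of the alkyne stays in the ring as a double bond. The path names say where the chain-bearing carbon ends up: bonded to the old methylene carbon in one, bonded to the carbamate nitrogen in the other.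

The forecaster expected that the substituted carbon at carbon path would have the lower barrier. It reasoned that the chain on C5 would be better placed next to the bare C9 than beside N7 with its ester group. The forecaster thought that N7 would bond to C6 more readily than to C5, since C6 should be the more exposed carbon and should have the larger coefficient in the accepting orbital. It argued that both effects would point the same way. The forecaster judged that the gap should be kept in check by the chain itself, which should neither polarise the alkyne strongly nor take up much room at C5.

Unless something else is named, an energy here is an electronic energy at ωB97M-V/def2-TZVP on geometries from B3LYP-D3(BJ)/def2-SVP in the gas phase and a barrier is counted from the separated molecules. On the two barriers, the blind forecast that the substituted carbon at carbon path would have the lower barrier does not hold: the barrier in electronic energy above the separated molecules at ωB97M-V/def2-TZVP//B3LYP-D3(BJ)/def2-SVP in the gas phase on the substituted carbon at nitrogen path, 3.7 kcal/mol, is lower than that on the substituted carbon at carbon path, 6.3 kcal/mol. The blind forecast of 2.5 kcal/mol for the gap by which the substituted carbon at carbon path would lie below the other, both barriers taken in electronic energy above the separated molecules at ωB97M-V/def2-TZVP//B3LYP-D3(BJ)/def2-SVP in the gas phase, came out 5.1 kcal/mol too large.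

Side by side, the barrier in electronic energy above the separated molecules at ωB97M-V/def2-TZVP//B3LYP-D3(BJ)/def2-SVP in the gas phase of the substituted carbon at carbon path lies 2.6 kcal/mol above that of the substituted carbon at nitrogen path. The substituted carbon at nitrogen path is favoured over the substituted carbon at carbon path, of the paths computed.

Now the transition states. By bond order is meant the Wiberg bond order in the IAO basis, at B3LYP-D3(BJ)/def2-SVP. Take the substituted carbon at carbon path: C9-C5 has made 27% of its change in bond order at the transition state of the substituted carbon at carbon path, and N7-C6 has made 24% of its change in bond order. C9-C5 and N7-C6 are about equally far along at the transition state of the substituted carbon at carbon path. Turning to the substituted carbon at nitrogen path, C9-C6 has made 31% of its change in bond order at the transition state of the substituted carbon at nitrogen path, and N7-C5 has made 17% of its change in bond order.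

How evenly do the two forming bonds progress on each path? The synchronicity at the transition state of the substituted carbon at nitrogen path, 0.72, is smaller than that at the transition state of the substituted carbon at carbon path, 0.94. And how far have they come overall? The mean share of their change in bond order that the two forming bonds have made at the transition state of the substituted carbon at nitrogen path, 24%, and that at the transition state of the substituted carbon at carbon path, 26%, are about the same. The transition state is early in both paths.

Now the two ring products. The reaction energy in electronic energy between the separate, relaxed molecules of the two sides at ωB97M-V/def2-TZVP//B3LYP-D3(BJ)/def2-SVP in the gas phase on the substituted carbon at carbon path, -67.7 kcal/mol, is higher than that on the substituted carbon at nitrogen path, -69.4 kcal/mol.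

One more look at the barriers: the barrier in electronic energy above the separated molecules at B3LYP-D3(BJ)/def2-SVP in the gas phase on the substituted carbon at nitrogen path, -2.4 kcal/mol, is lower than that on the substituted carbon at carbon path, 0.4 kcal/mol.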